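The hydrogen member: `[CH:7]#[N+:6][O-:9].C/[CH:4]=[N:2]/C>>C[C@@H:4]1[O:9][N:6]=[CH:7][N:2]1C`. The methyl member: `C[C:7]#[N+:6][O-:9].C/[CH:4]=[N:2]/C>>C[C:7]1=[N:6][O:9][C@@H:4](C)[N:2]1C`. Taken from left to right as drawn, each of the two reactions is a 1,3-dipolar cycloaddition of a nitrile oxide to an imine.

One group is all that separates the two structures: C7 bears a hydrogen atom in the hydrogen member and a methyl group in the methyl member. On the left-hand side of each reaction stand two molecules: the nitrile oxide, with C7 triply bonded to N6, a positive charge on N6 and a negative one on O9, and the imine, with C4 doubly bonded to N2. On the right-hand side stands one molecule, an uncharged ring of five atoms: O9, N6, C7, N2 and C4. In both reactions C7-N2 and O9-C4 are the new bonds, C7-N6 drops to a double bond and N2-C4 drops to a single bond. No pair of atoms loses its link outright. On each side the changed group sits on C7 itself, an atom whose bonds change: at the end of the nitrile oxide on the left-hand side, and on the ring carbon between N6 and N2 on the right-hand side.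

What is compared throughout is the reaction energy at B3LYP-D3(BJ)/def2-SVP in the gas phase; reaction energies are ranked with their signs, the more negative being the lower, and not ranked at 1.0 kcal/mol or less apart; reactants and products keep the structures optimised at B3LYP-D3(BJ)/def2-SVP, where their harmonic frequencies are computed as well; for both members the reaction energy is taken between the separate, relaxed molecules of the two sides, right-hand side less left-hand side; a molecule's zero-point-corrected energy takes in, beside the electronic energy, the energy that its harmonic vibrations keep at absolute zero. Taken in electronic energy, the reaction energy is -40.4 kcal/mol in the hydrogen member's case and -40.7 kcal/mol in the methyl member's; the two differ by 0.3 kcal/mol: too close to call. The reaction energies in the zero-point-corrected energy are -35.1 kcal/mol (the hydrogen member) and -36.3 kcal/mol (the methyl member): a difference of 1.2 kcal/mol, and the methyl member lies lower. The methyl member's reaction energy less the hydrogen member's equals the energy of an exchange on paper, in which the methyl member's reaction runs forwards and the hydrogen member's backwards. As the kind of energy changes, the hydrogen member's reaction energy shifts by +5.3 kcal/mol, the methyl member's by +4.4 kcal/mol; the difference was -0.3 kcal/mol and becomes -1.2 kcal/mol: a change of 0.9 kcal/mol. In this class, where 79 pairs of 66 reactions are counted, signs aside, the median is 4.2 kcal/mol for a reaction energy's shift and 0.8 kcal/mol for a difference's change, and 1.3 kcal/mol bounds the change in eight pairs out of ten; a lower member is named in electronic energy in 66 pairs; in the zero-point-corrected energy that member stays lower in 60, gives way in none, and the call is too close in 6; this pair is one of the pairs counted for the class. In the case of one more pair from this class, the difference in the zero-point-corrected energy can be put equal to the one in electronic energy, a rule that is off by 1.3 kcal/mol or less eight times out of ten; in 60 of the 66 ranked pairs the lower member stays the same; single reaction energies are shifted at least twice as much, 4.2 kcal/mol against 0.8 kcal/mol in the median; the accuracy of the harmonic treatment is not what these counts test. This pair's own difference changes by 0.9 kcal/mol between the two settings, within the rule's 1.3 kcal/mol; no ranking can be given in electronic energy; in the zero-point-corrected energy the methyl member is the lower.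

How often such an estimate holds was counted on some computed cases of the class; for further cases it may hold less often.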